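Bond to make in `C[C:7](=[CH2:9])[C:6](c1cccnc1)=[N+:5]=[N-:4]>>C[C:7]1=[C:6](c2cccnc2)[N:5]=[N:4][CH2:9]1`: C9-N4. Bond to break outright: none, the other changes are changes of bond order. As drawn, from left to right, this step is a 1,5-electrocyclisation of a vinyldiazo compound to a 3H-pyrazole. The reactant is an open chain with a diazo unit on C6: C6 is double-bonded to N5, N5 is formally positive, and the terminal N4 is formally negative. C6 also bears a pyridine ring, attached through a carbon meta to the ring nitrogen, and is singly bonded to C7. C7 bears a methyl group and is double-bonded to C9, a terminal methylene carbon. The chain C9, C7, C6, N5, N4 has five atoms, with C9 and N4 at its ends. C9-N4 forms and closes a five-membered ring. C9-C7 drops to a single bond, and C7-C6 rises to a double bond. The double bond from the diazo carbon to the inner nitrogen is a single bond in the product. The product carries no formal charges, and C9 is now a ring methylene bonded to C7 and N4. One level throughout, B3LYP-D3(BJ)/def2-SVP, gas phase, geometries and harmonic frequencies included; in this class one molecule passes through the saddle point; each barrier is taken from the reactant at its lowest located minimum. Vibrations keep half a quantum each even at absolute zero: the zero-point energy; its change on the way to the saddle point goes into the barrier. The electronic barrier of this step, 24.5 kcal/mol, becomes 23.7 kcal/mol with zero-point energy: the correction amounts to -0.8 kcal/mol. Counted over 74 of the class's steps, the correction has a median of -1.0 kcal/mol; the middle four fifths reach from -1.2 kcal/mol to -0.8 kcal/mol; the step told here lies at the upper end of that range. An estimate for a further step of the class: its electronic barrier with 1.0 kcal/mol taken off, give or take 0.2 kcal/mol; at least four counted steps in five bear that out. 24.5 kcal/mol less 1.0 kcal/mol leaves 23.5 kcal/mol; computed: 23.7 kcal/mol; the gap, 0.2 kcal/mol, lies inside the margin.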